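`Fc1ccc([C+]([CH:7]=[CH2:8])[CH:4]=[CH2:6])cc1>>Fc1ccc(C2=[CH:4][CH2:6][CH2:8][CH+:7]2)cc1`

`COC[C+]([CH:7]=[CH2:8])[CH:4]=[CH2:6]>>COCC1=[CH:4][CH2:6][CH2:8][CH+:7]1`

As drawn, from left to right, either reaction is a 4 pi electrocyclic ring closure of a pentadienyl cation.

What stays the same in the 4-fluorophenyl member and the methoxymethyl member is the cationic core: a central carbon, unlabelled in the drawing, with the formal positive charge and two alkene arms. In one arm C7 is double-bonded to C8, in the other C4 is double-bonded to C6. C7 and C4 are the atoms attached to the central carbon, and C8 and C6 are the methylene ends. In both members one new bond forms, C8-C6, and no bond breaks outright. C8-C7 drops to a single bond, and C4-C6 drops to a single bond. The new ring runs through the central carbon, C4, C6, C8 and C7. Each product has one five-membered carbon ring. As drawn, that ring has a double bond between the central carbon and C4, and the formal positive charge on C7, which keeps its hydrogen.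

The one changed group sits on the central carbon. The 4-fluorophenyl member has a benzene ring there, with fluorine para to the point of attachment. The methoxymethyl member has a methylene there, bonded to the oxygen of a methoxy unit. The central carbon is no end of C8-C6: it is next to C4 and C7, two bonds away from C8 and from C6. Each group stays on that carbon in the product.

A gap is called only where it is larger than 1.0 kcal/mol; either member's barrier starts from the reactant at its lowest located minimum; the barriers are given in electronic energy, all of them at B3LYP-D3(BJ)/def2-SVP; the geometries come from the gas phase for both media.

The barriers in the gas phase are 14.9 kcal/mol for the 4-fluorophenyl member and 8.6 kcal/mol for the methoxymethyl member, a gap of 6.3 kcal/mol with the methoxymethyl member as the lower.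

For the 4-fluorophenyl member the barrier in a conductor-like polarizable continuum model of toluene is 12.5 kcal/mol, for the methoxymethyl member it is 7.8 kcal/mol; the methoxymethyl member's is the lower by 4.7 kcal/mol.

Going from the gas phase to the conductor-like model of toluene, the barrier of the 4-fluorophenyl member moves by -2.4 kcal/mol, that of the methoxymethyl member by -0.8 kcal/mol; the gap between the two, counted as the methoxymethyl member's barrier less the 4-fluorophenyl member's, changes from -6.3 kcal/mol to -4.7 kcal/mol, by 1.6 kcal/mol.

Over 72 counted pairs, made of 38 reactions of this class, 1.9 kcal/mol is the median size of a barrier's move and 0.6 kcal/mol that of a gap's; eight of ten gaps move by 1.1 kcal/mol or less; where the gap is called in the gas phase, in 61 pairs, the order holds in the conductor-like model of toluene in 59, turns in none and is too close to call in 2; the class's count takes in this pair too.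

As for a further pair of this class, take the gap in the gas phase as the estimate of the gap in the conductor-like model of toluene, usually to within 1.1 kcal/mol; a single barrier is another matter: its median move, 1.9 kcal/mol, is at least twice the gap's, 0.6 kcal/mol; these numbers are on the change of medium alone, not on how true the continuum model is.

With 1.6 kcal/mol, the move of this pair's gap lies beyond the allowance of 1.1 kcal/mol; the pair's order holds: the methoxymethyl member has the lower barrier in the gas phase and in the conductor-like model of toluene.

How often such an estimate holds was counted on some computed cases of the class; for further cases it may hold less often.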